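The reactant side holds one molecule, an allyl vinyl ether: a stereogenic carbon bears a methoxymethyl group, a vinyl group and a vinyloxy group. The product side holds an open-chain aldehyde with an alkene in the chain and the methoxymethyl group at the alkene's end.

`COC[C@H:1]([O:8][CH:3]=[CH2:4])[CH:7]=[CH2:5]>>COC/[CH:1]=[CH:7]/[CH2:5][CH2:4][CH:3]=[O:8]`

As drawn, C4-C5 forms between the two terminal methylene carbons and O8-C1 breaks at the stereogenic carbon. At the transition state the reacting atoms form a ring of six atoms, a chair.

Reactant end of the path, transition state, product end: in that order, the Wiberg orders (IAO basis, at B3LYP-D3(BJ)/def2-SVP) of the bonds that change: C4-C5 0.00, 0.29, 0.98; O8-C1 0.92, 0.40, 0.00; C3-O8 1.06, 1.38, 1.93; C1-C7 1.00, 1.35, 1.92; C4-C3 1.88, 1.54, 1.00; C7-C5 1.97, 1.57, 1.03.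

O8-C1 is the bond from the ether oxygen to the carbon that carries the methoxymethyl group, and C4-C5 joins the methylene end of the vinyloxy group to the methylene end of the vinyl group; in the calculation, at the transition state O8-C1, which breaks, has gone through 56% of its change in bond order, the most among the bonds that form or break, and C4-C5, which forms, through 30%, the least. The synchronicity at the transition state is 0.69: it is counted only over the bonds that form or break (C4-C5 and O8-C1), not over those that only change their order, and 1 would mean that all of them have gone through the same share of their change in bond order.

Again reactant end, transition state, product end of the path: the labelled atoms' IAO charges, at B3LYP-D3(BJ)/def2-SVP, in e: C4 -0.37, -0.32, -0.28; C3 0.07, 0.13, 0.28; O8 -0.34, -0.44, -0.37; C1 0.08, 0.01, -0.15; C7 -0.14, -0.17, -0.13; C5 -0.28, -0.22, -0.23.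

O8 is the ether oxygen of the reactant and the carbonyl oxygen of the aldehyde, placed between C3 and C1 in the drawing, and among the labelled atoms O8 has become more negative by 0.10 e on the way to the transition state, more than any other.

Reactant end of the path, transition state, product end: in that order, the sum of the Wiberg orders of the changing bonds that end at one atom: O8 (O8-C1 and C3-O8): 1.98, 1.78, 1.93, the transition state's the lowest of the three.

For the passage of the allyl vinyl ether through the chair the computation yields a barrier in electronic energy above the reactant at its lowest located minimum at ωB97M-V/def2-TZVP//B3LYP-D3(BJ)/def2-SVP in the gas phase that comes to 32.0 kcal/mol.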